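Frontier orbitals are where I start with this step, drawn as `[CH2:3]=[NH+:7][CH2-:8].CCC/[CH:5]=[CH:6]/C>>CCC[C@H:5]1[CH2:8][NH:7][CH2:3][C@@H:6]1C`. Partner A is `[CH2:3]=[NH+:7][CH2-:8]`, which bears C3, N7 and C8, and partner B is `C/[CH:6]=[CH:5]/CCC`, which bears C5 and C6. For partner A the calculation has the HOMO of partner A at -4.3 eV at B3LYP-D3(BJ)/def2-SVP and the LUMO of partner A at 0.1 eV at B3LYP-D3(BJ)/def2-SVP. Partner B comes with the HOMO of partner B at -6.6 eV at B3LYP-D3(BJ)/def2-SVP and the LUMO of partner B at 0.6 eV at B3LYP-D3(BJ)/def2-SVP. Which pairing of filled and empty orbitals lies closer? The gap from the HOMO of partner B to the LUMO of partner A at B3LYP-D3(BJ)/def2-SVP, 6.7 eV, is larger than the gap from the HOMO of partner A to the LUMO of partner B at B3LYP-D3(BJ)/def2-SVP, 4.9 eV.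

The step drawn here, read from left to right, is a 1,3-dipolar cycloaddition of an azomethine ylide to an alkene.

Now the drawing itself. C3 and C8 are the two carbon ends of partner A, with N7 between them. C5 and C6 are the alkene carbons of partner B; C5 carries the propyl chain and C6 carries the methyl group. The new bonds are C3-C6 and C8-C5, and they close a ring of five atoms, with N7 in it. C6-C5 drops to a single bond, and C3-N7 drops to a single bond. That leaves plain questions for the bench chemist reading this. How far apart are the reacting carbons at the saddle point? Which of the two new bonds has come further? How much have the old bonds given up by then? And how high is the climb?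

The exo transition state has C3-C6 at 2.51 Å and C8-C5 at 2.45 Å at the transition state. Charges are IAO charges and bond orders are Wiberg bond orders in the IAO basis, at B3LYP-D3(BJ)/def2-SVP. At this geometry the new bonds stand at a C3-C6 bond order of 0.25 at the transition state and a C8-C5 bond order of 0.26. At the transition state, C8-C5 and C3-C6 are about equally far along. The old bonds stand at a C3-N7 bond order of 1.34 at the transition state, an N7-C8 bond order of 1.34 and a C6-C5 bond order of 1.65. On average the two forming bonds stand at 24% of their change in bond order, and this is an early transition state. Over the whole path, along the path the bonds change in one stage.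

Which partner is giving up electrons by this point? One end of partner A goes from C3 with a charge of -0.37 e at the reactant end of the path to C3 with a charge of -0.30 e at the transition state. On partner B, the carbon it attacks goes from C6 with a charge of -0.13 e at the reactant end of the path to C6 with a charge of -0.16 e at the transition state.

Then come the energies, and what it costs to bend each partner into shape. Unless something else is named, barriers are counted from the separated molecules and given in electronic energy, in the gas phase, at ωB97M-V/def2-TZVP//B3LYP-D3(BJ)/def2-SVP. The electronic distortion energy of partner A at B3LYP-D3(BJ)/def2-SVP in the gas phase, 6.3 kcal/mol, and that of partner B, 5.8 kcal/mol, are about the same. Set against that bending cost is an electronic interaction energy of -11.8 kcal/mol between the two distorted partners at the transition state at B3LYP-D3(BJ)/def2-SVP in the gas phase. The climb itself comes out as a 2.4 kcal/mol barrier above the separated molecules, in electronic energy at ωB97M-V/def2-TZVP//B3LYP-D3(BJ)/def2-SVP in the gas phase. Where does the step end? The ring product lies at a reaction energy that comes to -71.5 kcal/mol between the separate, relaxed molecules of the two sides, in electronic energy at ωB97M-V/def2-TZVP//B3LYP-D3(BJ)/def2-SVP in the gas phase.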